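In `C/[N:1]=[C:9](\c1cccnc1)[O:6][C:3](C)=O>>C[N:1]([C:9](c1cccnc1)=[O:6])[C:3](C)=O`, a methyl group sits on N1, a pyridine ring and O6 sit on C9, and O6 also carries C3, the carbonyl carbon of an acetyl group. The step drawn here, read from left to right, is a Mumm rearrangement.

The reactant has a double bond between C9 and N1. Across that double bond, the methyl group on N1 stands on the same side as the pyridine ring and on the side opposite O6. The pyridine ring is six-membered and holds one nitrogen; its point of attachment is a ring carbon separated from that nitrogen by one further ring carbon. O6 is a bridging oxygen, singly bonded to both C9 and C3. C3 bears a methyl group and a doubly bonded oxygen, and it keeps both through the step. N1 and O6 are both neighbours of C9, so the acetyl group passes from one neighbour of C9 to the other. One bond forms and one breaks: N1-C3 is the new bond, and O6-C3 is lost. In the same step, C9-O6 rises to a double bond and C9-N1 drops to a single bond. The pyridine ring and the methyl group on N1 stay attached where they are drawn. The product is an imide: N1 now bears two acyl carbons, C3 and C9, beside its methyl group, and O6 is a carbonyl oxygen on C9.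

Geometries from B3LYP-D3(BJ)/def2-SVP; on them electronic energies in the gas phase, barriers from the reactant at its lowest located minimum. -2.1 kcal/mol: by so much this step's barrier moves from M06-2X/def2-TZVP, 21.7 kcal/mol, to ωB97M-V/def2-TZVP, 19.6 kcal/mol. Eight of ten of the 52 steps of its class computed alike show a move between -2.9 kcal/mol and -2.1 kcal/mol, with a median of -2.5 kcal/mol: this step lies at the upper edge of that span. What to allow for on a next step of this class computed alike: 0.4 kcal/mol around the barrier at M06-2X/def2-TZVP with the class's median added, as in eight of ten or more of these steps. For this step the sum is 19.2 kcal/mol and the barrier at ωB97M-V/def2-TZVP 19.6 kcal/mol: 0.4 kcal/mol apart, within the allowance; without the median added the miss is 2.1 kcal/mol; this step is one of the 52 steps counted.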